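`CC[C:4](=[CH2:2])[CH:8]=[O:9].C1[CH:6]=[CH:5]1`

An ethyl group and the aldehyde carbon C8 sit on C4 of the unsaturated aldehyde, and a ring methylene sits on both alkene carbons of its partner, in the reaction as drawn: `CC[C:4](=[CH2:2])[CH:8]=[O:9].C1[CH:6]=[CH:5]1>>CC[C:4]1=[CH:8][O:9][C@@H:5]2C[C@@H:6]2[CH2:2]1`. The step drawn here, read from left to right, is a hetero-Diels-Alder reaction of a heterodiene with an alkene.

The heterodiene is `[CH2:2]=[C:4]([CH:8]=[O:9])CC`. Its four atoms C2, C4, C8 and O9 run in a chain: C2 is a methylene end, C4 carries the ethyl group and no hydrogen, C8 carries one hydrogen, and O9 is the carbonyl oxygen. The alkene is `[CH:5]1=[CH:6]C1`, a three-membered ring of carbons. Its double bond joins C5 and C6, each with one hydrogen, and the third ring atom is a methylene linked to both. The two molecules join at both ends of the chain: the methylene end C2 goes to C6, and the oxygen O9 goes to C5. So C2-C6 forms as a new carbon-carbon bond, and O9-C5 forms as a new carbon-oxygen bond. Within the chain, C2-C4 drops to a single bond, C8-O9 drops to a single bond, and C4-C8 rises to a double bond. In the three-membered ring, C6-C5 drops to a single bond. At the saddle point the reacting atoms form a ring of six atoms, in the exo mode. The product `CC[C:4]1=[CH:8][O:9][C@@H:5]2C[C@@H:6]2[CH2:2]1` holds a new six-membered ring with one oxygen in it, and this ring shares C5-C6 with the three-membered ring. C4 bears the ethyl group on the new double bond, C5 now bears the oxygen, and C6 now bears the methylene carbon C2.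

Gas phase, electronic energies, barriers from the separated molecules; the geometries come from B3LYP-D3(BJ)/def2-SVP. 19.0 kcal/mol at M06-2X/def2-TZVP, 18.8 kcal/mol at ωB97M-V/def2-TZVP: this step's barrier moves by -0.2 kcal/mol between the two. In its class, 153 steps computed alike, the same change comes to +0.4 kcal/mol in the median and to between 0.0 kcal/mol and +0.8 kcal/mol in eight of ten: this step lies under the lower end of that span. Between M06-2X/def2-TZVP and ωB97M-V/def2-TZVP the class's median move is small, +0.4 kcal/mol: on a next step of this class computed alike it is the allowance that counts: 0.4 kcal/mol around the barrier at M06-2X/def2-TZVP with the median added, as in eight of ten or more of these steps. On this step itself 19.0 kcal/mol with the median added gives 19.4 kcal/mol, 0.6 kcal/mol from the 18.8 kcal/mol at ωB97M-V/def2-TZVP: outside that allowance.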